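Which bonds have to be made and which broken, between which labelled atoms, in `Cl[C:4]#[N+:7][O-:2].COC[C:3]#[N:9]>>COC[c:3]1[o:2][n:7][c:4](Cl)[n:9]1`?

The step drawn here, read from left to right, is a 1,3-dipolar cycloaddition of a nitrile oxide to a cyano group.

Two bonds have to be made, C4-N9 and O2-C3, and none is drawn as broken. The nitrile oxide `[O-:2][N+:7]#[C:4]Cl` carries chlorine on C4, with the formal positive charge on N7 and the formal negative charge on O2. Its partner, methoxyacetonitrile `COC[C:3]#[N:9]`, has its cyano carbon C3 bonded to a methylene group that leads through an ether oxygen to a methyl group. C4-N7 and N9-C3 are triple bonds in these reactants and ring bonds in the product `COC[c:3]1[n:9][c:4](Cl)[n:7][o:2]1`, a neutral five-membered oxadiazole with the ring order O2, N7, C4, N9, C3.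

Nothing was optimised in a solvent model: the gas-phase geometries are kept, and the energy in such a model is computed on them as they are; every barrier here is an electronic energy at B3LYP-D3(BJ)/def2-SVP; each barrier stands above the separated molecules. This step has a barrier of 5.4 kcal/mol in the gas phase and one of 9.6 kcal/mol in a conductor-like polarizable continuum model of acetonitrile: a change of +4.2 kcal/mol. Looking at all 66 counted steps of this class, this change of medium moves the barrier by +3.7 kcal/mol in the median; +2.7 kcal/mol to +5.1 kcal/mol covers eight of ten steps; this step, itself counted, lies within that span. Where a further step of this class comes in, the class's rule gives that step's barrier in the conductor-like model of acetonitrile as the one in the gas phase plus 3.7 kcal/mol, the margin being 1.4 kcal/mol (so far does the span reach from its median); the margin takes up the spread of the shift: how near a continuum model comes to a real solvent is another matter. Taking this step as the case, 5.4 kcal/mol plus 3.7 kcal/mol is 9.1 kcal/mol; the barrier computed in the conductor-like model of acetonitrile is 9.6 kcal/mol; the gap, 0.5 kcal/mol, lies inside the margin; had nothing been added, 4.2 kcal/mol would lie between the two.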